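Question: `[H]/N=[C:9](/[O:7][C:1](=C)C)[CH2:5][CH3:6]>>[CH2:6]=[CH2:5].C=[CH:1]C.N=[C:9]=[O:7]` Of the bonds that form or break in this step, has the bond between the imidate oxygen and the isopropenyl carbon come furthest at the transition state?

Answer: The reactant `[H]/N=[C:9](/[O:7][C:1](=C)C)[CH2:5][CH3:6]` is an isopropenyl ester of an imidic acid with an ethyl group on the imidate carbon. It falls apart into ethene `[CH2:6]=[CH2:5]`, propene `C=[CH:1]C` and isocyanic acid `N=[C:9]=[O:7]`. C1-H6 forms; C6-H6, C5-C9 and C1-O7 break. The reacting atoms form a ring of six atoms at the transition state. For the three fragments, at the product end of the path the product molecules lie side by side in one complex.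

The Wiberg bond orders (IAO basis, at B3LYP-D3(BJ)/def2-SVP) of the bonds that change, each at the reactant end of the path, at the transition state and at the product end: C1-H6 0.00, 0.47, 0.94; C6-H6 0.96, 0.47, 0.00; C5-C9 0.99, 0.72, 0.00; C1-O7 0.99, 0.26, 0.00; C5-C6 1.02, 1.20, 2.00; C9-O7 1.04, 1.44, 1.89. Of the bonds that form or break, C1-O7, which breaks, has come furthest at the transition state, 74% of its change in bond order, and C5-C9, which breaks, least, 27%. C1-O7 joins the imidate oxygen to the oxygen-bearing carbon of the isopropenyl group, and C5-C9 joins the methylene carbon of the ethyl group to the imidate carbon. The synchronicity at the transition state is 0.84: it is counted only over the bonds that form or break (C1-H6, C6-H6, C5-C9 and C1-O7), not over those that only change their order, and 1 would mean that all of them have gone through the same share of their change in bond order.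

The IAO charges on the named atoms, at B3LYP-D3(BJ)/def2-SVP, in e, again at the reactant end of the path, the transition state and the product end: H6 0.14, 0.14, 0.13; C6 -0.38, -0.24, -0.27; C5 -0.26, -0.31, -0.28; C9 0.35, 0.37, 0.51; O7 -0.31, -0.44, -0.35; C1 0.20, 0.12, -0.11. O7 is the oxygen between the imidate carbon and the isopropenyl group, and among the named atoms O7 has become more negative by 0.13 e on the way to the transition state, more than any other. C6 is the methyl carbon of the ethyl group, the one that holds H6 in the reactant, and on the way to the transition state C6 has become more positive by 0.14 e: the largest such shift among the named atoms. Reactant end of the path, transition state, product end: in that order, the sum of the Wiberg orders of the changing bonds that end at one atom: O7 (C1-O7 and C9-O7): 2.03, 1.70, 1.89, the transition state's the lowest of the three; C6 (C6-H6 and C5-C6): 1.98, 1.67, 2.00, the transition state's the lowest of the three.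

For the passage of H6 from the ethyl group to the isopropenyl carbon with release of the three fragments, the calculation gives a barrier of 96.7 kcal/mol in electronic energy above the minimum at the reactant end of the path at ωB97M-V/def2-TZVP//B3LYP-D3(BJ)/def2-SVP in the gas phase.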